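`CCC/[CH:7]=[CH:9]/[CH2:6][O:4][C:1](C(Cl)(Cl)Cl)=[NH:3]`

What does "the barrier" of this step mean, when one saddle point can be quoted as several different numbers?

Six atoms make up the ring in which the bonds change: N3, C1, O4, C6, C9 and C7, as the labels show in the reaction `CCC/[CH:7]=[CH:9]/[CH2:6][O:4][C:1](C(Cl)(Cl)Cl)=[NH:3]>>CCC[C@H:7]([CH:9]=[CH2:6])[NH:3][C:1](C(Cl)(Cl)Cl)=[O:4]`. The trichloromethyl group stands on C1 and the propyl chain on C7, and both stay where they are. Reading the two sides against each other, N3-C7 forms and O4-C6 breaks. Around the ring, C1-O4 rises to a double bond, N3-C1 drops to a single bond, C6-C9 rises to a double bond and C9-C7 drops to a single bond. As drawn, from left to right, this step is a [3,3]-sigmatropic rearrangement of an allylic imidate to an amide (the Overman type). At the saddle point, the six reacting atoms lie roughly as in the chair form of cyclohexane.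

Three questions are open. How high is the barrier of this rearrangement? Where does it stand in each kind of energy? From which starting point is it counted?

For the numbers that follow, here the level is ωB97M-V/def2-TZVP//B3LYP-D3(BJ)/def2-SVP in the gas phase, energies are told in electronic energy and a barrier is measured from the reactant at its lowest located minimum, save where something else is named. The calculation finds a barrier of 34.4 kcal/mol at ωB97M-V/def2-TZVP//B3LYP-D3(BJ)/def2-SVP in the gas phase, in electronic energy, above the reactant at its lowest located minimum.

Now the kinds of energy, one by one. Zero-point energy is the vibrational energy that a molecule keeps in its lowest vibrational state. With this term included, the step has a barrier of 33.0 kcal/mol at ωB97M-V/def2-TZVP//B3LYP-D3(BJ)/def2-SVP in the gas phase, in electronic energy with zero-point energy, above the reactant at its lowest located minimum. In a second pair of methods, going from electronic energy to electronic energy with zero-point energy at B3LYP-D3(BJ)/def2-SVP in the gas phase lowers the barrier, counted from the reactant at its lowest located minimum, by 1.4 kcal/mol.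

Enthalpy comes next, and the step shows a barrier of 32.6 kcal/mol at ωB97M-V/def2-TZVP//B3LYP-D3(BJ)/def2-SVP in the gas phase, in enthalpy, above the reactant at its lowest located minimum. For the same change of kind, going from electronic energy to enthalpy at B3LYP-D3(BJ)/def2-SVP in the gas phase lowers the barrier, counted from the reactant at its lowest located minimum, by 1.8 kcal/mol.

Free energy is the next kind to place, and the saddle point stands at a barrier of 34.7 kcal/mol at ωB97M-V/def2-TZVP//B3LYP-D3(BJ)/def2-SVP in the gas phase, in free energy (harmonic, 1 atm), above the reactant at its lowest located minimum. Its companion clause reads as a shift: going from electronic energy to free energy (harmonic, 1 atm) at B3LYP-D3(BJ)/def2-SVP in the gas phase moves the barrier, counted from the reactant at its lowest located minimum, by 0.3 kcal/mol: the two values count as about the same.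

What happens when the low modes are treated after Grimme? The step then has a barrier of 33.9 kcal/mol at ωB97M-V/def2-TZVP//B3LYP-D3(BJ)/def2-SVP in the gas phase, in free energy (low modes after Grimme, 1 atm), above the reactant at its lowest located minimum. As a shift, going from electronic energy to free energy (low modes after Grimme, 1 atm) at B3LYP-D3(BJ)/def2-SVP in the gas phase moves the barrier, counted from the reactant at its lowest located minimum, by 0.5 kcal/mol: the two values count as about the same.

The standard state remains. On the molar scale, the harmonic treatment has a barrier of 34.7 kcal/mol at ωB97M-V/def2-TZVP//B3LYP-D3(BJ)/def2-SVP in the gas phase, in free energy (harmonic, 1 M), above the reactant at its lowest located minimum. The treatment after Grimme on that scale has a barrier of 33.9 kcal/mol at ωB97M-V/def2-TZVP//B3LYP-D3(BJ)/def2-SVP in the gas phase, in free energy (low modes after Grimme, 1 M), above the reactant at its lowest located minimum.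

From where else can the count start? This step has one reactant and no partner, and the end of the path offers a starting point of its own. From there the step has a barrier of 34.4 kcal/mol at ωB97M-V/def2-TZVP//B3LYP-D3(BJ)/def2-SVP in the gas phase, in electronic energy, above the minimum at the reactant end of the path.

Where does the step lead? The path shows a reaction energy of -13.8 kcal/mol at ωB97M-V/def2-TZVP//B3LYP-D3(BJ)/def2-SVP in the gas phase, in electronic energy, between the minima at the two ends of the path. The step has a reaction energy of -15.8 kcal/mol at B3LYP-D3(BJ)/def2-SVP in the gas phase, in electronic energy, between the minima at the two ends of the path.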